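The forecaster had before it the two drawn structures, the list of bonds that change, and the level and medium of the calculation. It saw no energy, no distance and no bond order. The reactant is `[CH2:5]=[CH:6][C@H:1]([O:8][C:3]#[N:2])C1OCCO1` and the product is `O=C=NC/C=C\C1OCCO1`.

What do the drawings alone say? C1 carries three things: a five-membered dioxolane ring, the vinyl group made of C6 and C5, and the oxygen O8 of a cyanate group. O8 is bonded to C3, and C3 is triply bonded to N2. In the product the nitrogen end of that group is attached to C5, and O8 has become the terminal atom of an isocyanate group. So N2-C5 forms and O8-C1 breaks. The double bond moves over within the allyl part: C1-C6 rises to a double bond, while C6-C5 drops to a single bond. In the cyanate part, O8-C3 rises to a double bond, while C3-N2 drops from a triple to a double bond. The new C1-C6 double bond is drawn cis. Counting C1, C6, C5, N2, C3 and O8 gives the six reacting atoms.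

How did the forecaster reason toward a barrier? It reasoned that the electrons shift around a cyclic array with no need to build up charges, so the barrier should be moderate. The forecaster mistakenly thought that the acetal group, in fact an inductive acceptor attached through a saturated carbon, would stabilise a partial positive character on C1 as the carbon-oxygen bond loosens, which on that view should bring the barrier down somewhat. The forecaster argued that the cis geometry would put the acetal group in a pseudoaxial place of a chair-like array, and that this would add something back. Its figure for the barrier was expected to balance the two effects.

How did it reason toward the look of the transition state? The forecaster judged the isocyanate group to be considerably more stable than the cyanate group, so the step should release energy. From that the forecaster inferred that the transition state would be early. It expected the breaking bond to be stretched only a little and the forming bond to be still long, with the forming distance the longer of the two.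

Now the geometry of the saddle point, where the reacting atoms close a ring of six. For the bond that breaks, the optimised path has O8-C1 measuring 1.48 Å at the reactant end of the path, and the saddle point has O8-C1 measuring 2.04 Å at the transition state. The forecast of 1.95 Å for O8-C1 came out 0.09 Å too short, which counts as a hit.

For the bond that forms, the optimised saddle point shows N2-C5 measuring 2.40 Å, against N2-C5 measuring 1.45 Å at the product end of the path. On this distance, the blind forecast of 2.15 Å for N2-C5 at the transition state came out 0.25 Å too short.

How far have the two bonds come by then? A word on the scheme is needed here: the charges are IAO charges and the bond orders are of Wiberg's kind, in the IAO basis, at B3LYP-D3(BJ)/def2-SVP. The calculation finds a bond order of 0.33 for O8-C1 at the transition state and a bond order of 0.19 for N2-C5. Counted as progress, O8-C1 has covered 61% of the way to its product bond order, whereas N2-C5 has covered 19% of the way to its product bond order. For the pair, the two forming and breaking bonds have made 40% of their change in bond order on average. Regarding the place of the saddle point along the path, the blind forecast that the transition state would be early does not hold: this is a central transition state.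

How high is the climb, and what lies on the other side? As a convention, energies are given in electronic energy at B3LYP-D3(BJ)/def2-TZVP//B3LYP-D3(BJ)/def2-SVP in the gas phase, unless something else is named, and a barrier is counted from the minimum at the reactant end of the path. The rearrangement comes with a reaction energy in electronic energy between the minima at the two ends of the path at B3LYP-D3(BJ)/def2-TZVP//B3LYP-D3(BJ)/def2-SVP in the gas phase that comes to -28.9 kcal/mol. The barrier depends on the functional and basis set chosen: the barrier in electronic energy above the minimum at the reactant end of the path in the gas phase, always with the saddle point and the minima on both sides as optimised at B3LYP-D3(BJ)/def2-SVP, comes to 14.8 kcal/mol at B3LYP-D3(BJ)/def2-SVP, 18.0 kcal/mol at PBE0-D3(BJ)/def2-SVP, 19.0 kcal/mol at ωB97X-D/6-311+G(d,p), 21.4 kcal/mol at ωB97X-D/def2-SVP and 12.9 kcal/mol at B3LYP-D3(BJ)/def2-TZVP. For the height of the climb, the blind forecast of 23.0 kcal/mol for the barrier in electronic energy above the minimum at the reactant end of the path at B3LYP-D3(BJ)/def2-TZVP//B3LYP-D3(BJ)/def2-SVP in the gas phase came out 10.1 kcal/mol too high.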